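Look at the groups on the reacting atoms in `C[CH:8]=[O:9].C[CH:3](C)[CH2:4][OH:6]>>C[CH:8]([OH:9])[CH:3](C)C.[O:6]=[CH2:4]`: C8 is the carbonyl carbon of acetaldehyde and bears a methyl group and a hydrogen, while C3 in isobutanol bears two methyl groups and a hydrogen and is joined to C4, the methylene carbon that carries the hydroxyl group. The steps of one class all share one pattern of changing bonds between the same elements; in this step a carbon-carbon bond forms, a hydrogen-oxygen bond forms, a carbon-carbon bond breaks, a hydrogen-oxygen bond breaks, a carbon-oxygen single bond becomes a double bond and a carbon-oxygen double bond becomes a single bond; the members are steps that start from two molecules, taken from a public data set and computed anew. Membership goes by the changing bonds and by which of them share an atom, not by what else the molecules bear; the largest member has 10 non-hydrogen atoms. Which atoms do you watch? Take the hydrogen: O6-H6 breaks and H6-O9 forms, which carries H6 from the hydroxyl oxygen of isobutanol to the carbonyl oxygen of acetaldehyde. And the carbon skeleton? C3-C4 breaks and C3-C8 forms: the isopropyl unit passes from C4 to C8. C8-O9 drops to a single bond and C4-O6 rises to a double bond. At the saddle point the reacting atoms form a ring of six atoms. What do you have at the end? C8 now bears a hydroxyl group made of O9 and the former H6, beside its methyl group and its hydrogen, and C3 bears C8 where it bore C4, in a secondary alcohol. C4 and O6 stand apart as formaldehyde. On geometries from B3LYP-D3(BJ)/def2-SVP throughout: electronic energies in the gas phase, with barriers from the separated molecules. At B3LYP-D3(BJ)/def2-SVP this step's barrier is 64.1 kcal/mol, at ωB97M-V/def2-TZVP 75.1 kcal/mol: a move by +11.0 kcal/mol. That move has a median of +9.9 kcal/mol in its class (119 steps computed alike) and runs from +7.4 kcal/mol to +12.7 kcal/mol in eight of ten: this step lies inside that span. An estimate for a next step of the class computed alike: its barrier at B3LYP-D3(BJ)/def2-SVP and the class's median on top, 2.8 kcal/mol either way, for the barrier at ωB97M-V/def2-TZVP; eight of ten or more of the counted steps bear that out. Left as it stands, this step's 64.1 kcal/mol at B3LYP-D3(BJ)/def2-SVP lies 11.0 kcal/mol from its barrier at ωB97M-V/def2-TZVP; the class's median added gives a sum of 74.0 kcal/mol, 1.1 kcal/mol away: within the allowance. This step belongs to the 119 steps counted.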